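`CC(=O)[C:3]#[N+:7][N-:5]C.N#C[C:9](C#N)=[CH2:1]`

An acetyl group sits on C3 of the nitrile imine, and a methyl group sits on N5, at the other end of its three-atom unit of C3, N7 and N5. Two cyano groups sit on C9 of the alkene, and C1, the other alkene carbon, is a methylene end. The reaction as drawn is `CC(=O)[C:3]#[N+:7][N-:5]C.N#C[C:9](C#N)=[CH2:1]>>CC(=O)[C:3]1=[N:7][N:5](C)[CH2:1][C:9]1(C#N)C#N`.

The step drawn here, read from left to right, is a 1,3-dipolar cycloaddition of a nitrile imine to an alkene.

The left side holds two separate molecules. The nitrile imine is drawn with a triple bond between C3 and N7, a formal positive charge on N7 and a formal negative charge on N5. The alkene is drawn with a double bond between C1 and C9. The right side holds one molecule, a five-membered ring of C3, N7, N5, C1 and C9, and it carries no formal charges. Two bonds form: C3-C9 joins the acetyl-bearing carbon of the nitrile imine to the dicyano carbon of the alkene, and N5-C1 joins the methyl-bearing nitrogen to the methylene end. Each new bond starts at an end of the three-atom unit, and N7, its central atom, takes part in neither. C3-N7 drops to a double bond, and C9-C1 drops to a single bond. On the right, C9 has four single bonds and no hydrogen.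

Energies, geometries and harmonic frequencies alike come from B3LYP-D3(BJ)/def2-SVP, gas phase; a reaction energy here is the product side's energy less the reactant side's, taken between the separate, relaxed molecules of the two sides; throughout this class two molecules become one. In electronic energy the reaction energy is -60.1 kcal/mol, with zero-point energy -55.7 kcal/mol: this step's correction comes to +4.4 kcal/mol. Zero-point energy is what vibrations hold even at absolute zero; where two molecules join, part of their translation and rotation turns into new vibrations, which add to the product side's zero-point energy. Across all classes, over 22,029 computed steps in which two molecules become one (none larger than 28 non-hydrogen atoms), the corrections centre on a median of +4.5 kcal/mol, with four in five between +3.4 kcal/mol and +5.6 kcal/mol; for a step whose class is not counted, that gives: electronic reaction energy plus 4.5 kcal/mol, margin 1.1 kcal/mol. That margin comes from the classes counted, most of them cycloadditions, and holds less often outside them. Within the class, over 324 counted steps, the correction has its median at +5.7 kcal/mol; +4.5 kcal/mol to +6.3 kcal/mol holds four of five; this step lies under that range. The class's rule gives a further step's reaction energy with zero-point energy as its electronic reaction energy plus 5.7 kcal/mol, give or take 1.2 kcal/mol, that range's farthest reach from its median; it is the correction's spread that the margin measures: how accurate the reaction energy is at this level is another matter. Worked on this step, the rule by the count of molecules gives -55.6 kcal/mol; computed: -55.7 kcal/mol; 0.1 kcal/mol apart, inside the count's margin of 1.1 kcal/mol. By the class's median, -60.1 kcal/mol plus 5.7 kcal/mol, the estimate for this step is -54.4 kcal/mol: a gap of 1.3 kcal/mol to the computed -55.7 kcal/mol, outside the class's margin of 1.2 kcal/mol; on this step the rule by the count of molecules is the closer of the two.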